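Student: How high is the barrier of this step, when one saddle point can be quoted as several different numbers?

Tutor: Start from the drawing: `COC(=O)C[N+:1](=[CH2:5])[O-:8].C/[CH:2]=[CH:4]/CO>>COC(=O)C[N:1]1[CH2:5][C@H:4](CO)[C@@H:2](C)[O:8]1`. N1 carries O8, the methylene end C5 and a side chain that leads to the ester group. N1 bears a positive formal charge and O8 a negative one. C5 carries only hydrogens. On the alkene, C2 bears a methyl group and C4 bears a hydroxymethyl group.

As drawn, from left to right, this step is a 1,3-dipolar cycloaddition of a nitrone to an alkene.

The bonds C5-C4 and O8-C2 form, and a ring of five atoms closes. C5-N1 drops to a single bond, and so does C4-C2.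

The forecaster reasoned that two new sigma bonds made at the expense of two pi bonds would leave the step strongly downhill. It expected the internal alkene to trim that gain somewhat. The forecaster thought the two alkene groups would make the alkene only a moderate partner. The forecaster reasoned that distortion of both partners toward the ring would mainly set the barrier.

Before any numbers, we need a convention. Unless something else is named, barriers are counted from the separated molecules and given in electronic energy, in the gas phase, at ωB97M-V/def2-TZVP//B3LYP-D3(BJ)/def2-SVP. On that footing, the calculation finds a 10.9 kcal/mol barrier at ωB97M-V/def2-TZVP//B3LYP-D3(BJ)/def2-SVP in the gas phase, in electronic energy, above the separated molecules. The blind forecast of 16.0 kcal/mol for the barrier in electronic energy above the separated molecules at ωB97M-V/def2-TZVP//B3LYP-D3(BJ)/def2-SVP in the gas phase turned out 5.1 kcal/mol too high.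

Now go through the kinds of energy, starting from that bare electronic value. Zero-point energy comes in with a 12.5 kcal/mol barrier at ωB97M-V/def2-TZVP//B3LYP-D3(BJ)/def2-SVP in the gas phase, in electronic energy with zero-point energy, above the separated molecules. At B3LYP-D3(BJ)/def2-SVP in the gas phase, electronic energy with zero-point energy in place of electronic energy raises the barrier, counted from the separated molecules, by 1.6 kcal/mol. Enthalpy is the next stop, with an 11.8 kcal/mol barrier at ωB97M-V/def2-TZVP//B3LYP-D3(BJ)/def2-SVP in the gas phase, in enthalpy, above the separated molecules. At B3LYP-D3(BJ)/def2-SVP in the gas phase, enthalpy in place of electronic energy moves the barrier, counted from the separated molecules, by 0.9 kcal/mol: the two values count as about the same.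

Free energy comes next, and here we meet a 25.6 kcal/mol barrier at ωB97M-V/def2-TZVP//B3LYP-D3(BJ)/def2-SVP in the gas phase, in free energy (harmonic, 1 atm), above the separated molecules. At B3LYP-D3(BJ)/def2-SVP in the gas phase, free energy (harmonic, 1 atm) in place of electronic energy raises the barrier, counted from the separated molecules, by 14.7 kcal/mol.

The treatment of low modes after Grimme gives each vibration an entropy between that of a harmonic oscillator and that of a free rotor, closer to the rotor the softer the vibration, while zero-point energy and enthalpy stay harmonic. That treatment brings a 26.4 kcal/mol barrier at ωB97M-V/def2-TZVP//B3LYP-D3(BJ)/def2-SVP in the gas phase, in free energy (low modes after Grimme, 1 atm), above the separated molecules.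

The standard state is the last choice, and it brings a 23.7 kcal/mol barrier at ωB97M-V/def2-TZVP//B3LYP-D3(BJ)/def2-SVP in the gas phase, in free energy (harmonic, 1 M), above the separated molecules. Beside it stands a 24.5 kcal/mol barrier at ωB97M-V/def2-TZVP//B3LYP-D3(BJ)/def2-SVP in the gas phase, in free energy (low modes after Grimme, 1 M), above the separated molecules.

Now keep the geometries and vary the method. One set of structures, the saddle point and the minima on both sides as optimised at B3LYP-D3(BJ)/def2-SVP, gives a barrier in electronic energy above the separated molecules in the gas phase of 3.5 kcal/mol at B3LYP-D3(BJ)/def2-SVP, 3.6 kcal/mol at B3LYP-D3(BJ)/6-31G(d), 10.3 kcal/mol at ωB97X-D/6-311+G(d,p) and 10.9 kcal/mol at ωB97M-V/def2-TZVP. Going from B3LYP-D3(BJ)/def2-SVP to B3LYP-D3(BJ)/6-31G(d)//B3LYP-D3(BJ)/def2-SVP, in electronic energy in the gas phase, moves the barrier, counted from the separated molecules, by 0.1 kcal/mol: the two values count as about the same. Going from B3LYP-D3(BJ)/def2-SVP to ωB97X-D/6-311+G(d,p)//B3LYP-D3(BJ)/def2-SVP, in electronic energy in the gas phase, raises the barrier, counted from the separated molecules, by 6.8 kcal/mol.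

Finally, consider where the step leads. The path ends with a reaction energy of -31.0 kcal/mol at ωB97M-V/def2-TZVP//B3LYP-D3(BJ)/def2-SVP in the gas phase, in electronic energy, between the minima at the two ends of the path. The same path shows a reaction energy of -23.8 kcal/mol at B3LYP-D3(BJ)/def2-SVP in the gas phase, in electronic energy, between the minima at the two ends of the path. The calculation also reports a reaction energy of -40.8 kcal/mol at ωB97M-V/def2-TZVP//B3LYP-D3(BJ)/def2-SVP in the gas phase, in electronic energy, between the separate, relaxed molecules of the two sides. On the overall balance, the blind forecast of -35.0 kcal/mol for the reaction energy in electronic energy between the separate, relaxed molecules of the two sides at ωB97M-V/def2-TZVP//B3LYP-D3(BJ)/def2-SVP in the gas phase turned out 5.8 kcal/mol too high.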